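`CC[C:3](=[CH2:1])[CH:6]=[O:4].C1C[CH:5]=[CH:8]O1>>CC[C:3]1=[CH:6][O:4][C@@H:5]2CCO[C@@H:8]2[CH2:1]1`

`Cl[C:3](=[CH2:1])[CH:6]=[O:4].C1C[CH:5]=[CH:8]O1>>Cl[C:3]1=[CH:6][O:4][C@@H:5]2CCO[C@@H:8]2[CH2:1]1`

One class holds both reactions shown: taken from left to right as drawn, either one is a hetero-Diels-Alder reaction of a heterodiene with an alkene.

Both the ethyl member and the chloro member have the same ring partner on the left-hand side: the five-membered ring `[CH:5]1=[CH:8]OCC1`, whose one oxygen is bonded to C8 and whose double bond joins C8 and C5. Beside it stands an open-chain aldehyde: a methylene end, C1, double-bonded to C3; C3 singly bonded to the aldehyde carbon C6; and C6 double-bonded to O4. For the ethyl member this aldehyde is `[CH2:1]=[C:3]([CH:6]=[O:4])CC`, and for the chloro member it is `[CH2:1]=[C:3](Cl)[CH:6]=[O:4]`. The right-hand side is a single molecule, `CC[C:3]1=[CH:6][O:4][C@@H:5]2CCO[C@@H:8]2[CH2:1]1` for the ethyl member and `Cl[C:3]1=[CH:6][O:4][C@@H:5]2CCO[C@@H:8]2[CH2:1]1` for the chloro member. It has two bonds that the left-hand side lacks: C1-C8 forms and O4-C5 forms. A new six-membered ring of C1, C3, C6, O4, C5 and C8 closes, fused to the five-membered ring. C8-C5 drops to a single bond, C1-C3 drops to a single bond, and C6-O4 drops to a single bond. C3-C6 rises to a double bond. The one group changed is on C3: an ethyl group in one member, a chlorine atom in the other. On both sides it sits directly on C3, an atom whose bonds change.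

Lower means more negative or less positive, and a lower member is named only where the two differ by more than 1.0 kcal/mol; the four numbers rest on the structures optimised at B3LYP-D3(BJ)/def2-SVP; neither the kind of energy nor the medium changes: each number is an electronic reaction energy in the gas phase; a reaction energy is, for both members, the difference between the separate, relaxed molecules of the two sides, left-hand side subtracted from right-hand side.

Taken at B3LYP-D3(BJ)/def2-SVP, the reaction energy is -28.9 kcal/mol in the ethyl member's case and -31.8 kcal/mol in the chloro member's; the difference comes to 2.9 kcal/mol, and the lower value belongs to the chloro member.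

The reaction energies at ωB97M-V/def2-TZVP are -28.5 kcal/mol (the ethyl member) and -31.8 kcal/mol (the chloro member): the chloro member is lower in reaction energy by 3.3 kcal/mol.

On paper, the chloro member's reaction forwards and the ethyl member's backwards add up to an exchange, whose energy is the chloro member's reaction energy less the ethyl member's.

The step from B3LYP-D3(BJ)/def2-SVP to ωB97M-V/def2-TZVP changes the reaction energy of the ethyl member by +0.4 kcal/mol and that of the chloro member by 0.0 kcal/mol; the difference between the two changes by 0.4 kcal/mol, from -2.9 kcal/mol to -3.3 kcal/mol.

In this class, where 112 pairs of 141 reactions are counted, the median sizes are 0.7 kcal/mol for the shift of a reaction energy and 0.2 kcal/mol for the change of a difference; in eight pairs out of ten the change stays at 0.6 kcal/mol or less; a lower member can be named at B3LYP-D3(BJ)/def2-SVP in 76 pairs: at ωB97M-V/def2-TZVP the same member is lower in 74, the other in none, and the call is too close in 2; this pair is part of that count.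

If a further pair from the class is to be judged, take the difference as it stands at B3LYP-D3(BJ)/def2-SVP and use that value at ωB97M-V/def2-TZVP: eight pairs out of ten stay within 0.6 kcal/mol; of the 76 ranked pairs the ranking survives in 74; single reaction energies are shifted at least twice as much, 0.7 kcal/mol against 0.2 kcal/mol in the median; the accuracy of either level is not what these counts test.

This pair's own difference changes by 0.4 kcal/mol between the two settings, within the rule's 0.6 kcal/mol; the ranking is the same both times: the chloro member lies lower at B3LYP-D3(BJ)/def2-SVP and at ωB97M-V/def2-TZVP.

How often such an estimate holds was counted on some computed cases of the class; for further cases it may hold less often.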